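`CC(=O)[c:10]1[cH:7][cH:5][cH:6][c:1]([O:3][CH2:9][CH:8]=[CH2:12])[cH:2]1`

The bond to be made is C6-C12 and the bond to be broken is O3-C9, in `CC(=O)[c:10]1[cH:7][cH:5][cH:6][c:1]([O:3][CH2:9][CH:8]=[CH2:12])[cH:2]1>>CC(=O)[C:10]1=[CH:2][C:1](=[O:3])[C@H:6]([CH2:12][CH:8]=[CH2:9])[CH:5]=[CH:7]1`.

As drawn, from left to right, this step is a Claisen-type [3,3]-sigmatropic rearrangement of an allyl vinyl or allyl aryl ether, sulfide or amine.

What is the reactant? It is `[CH2:12]=[CH:8][CH2:9][O:3][c:1]1[cH:6][cH:5][cH:7][c:10](C(C)=O)[cH:2]1`, an aryl ether. O3 links the ring carbon C1 to C9, the methylene carbon of an allyl chain, and in that chain C8 carries a double bond to the methylene end C12. The ring runs C1, C2, C10, C7, C5, C6, and C10 bears the acetyl group.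

What sits at the reacting atoms? C6, a ring neighbour of C1, bears one hydrogen, and C2, the other neighbour, stands between C1 and C10. C9 and C12 bear two hydrogens each, and C8 bears one.

What does the saddle point hold? Six atoms, C1, O3, C9, C8, C12 and C6, form a ring there, in the chair shape.

What is new in the product `[CH2:9]=[CH:8][CH2:12][C@@H:6]1[CH:5]=[CH:7][C:10](C(C)=O)=[CH:2][C:1]1=[O:3]`? C6 now bears one hydrogen and the allyl chain, through C12. C1-O3 rises to a double bond, which makes C1 a ketone carbon. C9-C8 rises to a double bond, and C8-C12 drops to a single bond. In the ring, C6-C1, C6-C5, C7-C10 and C1-C2 drop to single bonds, while C5-C7 and C10-C2 rise to double bonds.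

In this class one molecule passes through the saddle point; its barriers here are measured from the reactant at its lowest located minimum, at B3LYP-D3(BJ)/def2-SVP, gas phase, on that level's own geometries and harmonic frequencies. To the electronic barrier is added the change in zero-point energy, the energy that a molecule's vibrations keep even at absolute zero. -1.4 kcal/mol: that is the correction of this step, whose barrier is 35.5 kcal/mol in electronic energy and 34.1 kcal/mol with zero-point energy. -1.4 kcal/mol is the median correction over 2,211 of the class's steps, and -1.8 kcal/mol to -0.9 kcal/mol holds four in five of them; the step told here lies inside that range. With 1.4 kcal/mol taken off, the electronic barrier met the barrier with zero-point energy within 0.5 kcal/mol in at least four of five counted steps; the same serves for a further step of the class. 35.5 kcal/mol less 1.4 kcal/mol leaves 34.1 kcal/mol; computed: 34.1 kcal/mol; the gap, 0.0 kcal/mol, lies inside the margin.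

How often such an estimate holds was counted on some computed cases of the class; for further cases it may hold less often.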